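Exam question: for the step `N#C[C:8]#[N+:2][N-:3]c1ccccc1.N#CC[N:7]=[CH2:4]>>N#CC[N:7]1[C:8](C#N)=[N:2][N:3](c2ccccc2)[CH2:4]1`, which bonds change, what does the transition state look like, and how high is the barrier?

C8 carries a cyano group, N2 stands next to it, and N3, beyond N2, carries a phenyl ring. On the other molecule, N7 carries a cyanomethyl group and C4 is a methylene end, double-bonded to N7. Partner A is `N#C[C:8]#[N+:2][N-:3]c1ccccc1`, which bears N2, N3 and C8, and partner B is `[CH2:4]=[N:7]CC#N`, which bears C4 and N7. The step drawn here, read from left to right, is a 1,3-dipolar cycloaddition of a nitrile imine to an imine.

The drawing calls for two new bonds, C8-N7 and N3-C4, which join the two molecules at both ends. The product as drawn holds a five-membered ring, with the cyano group still on C8 and the phenyl ring still on N3. N7-C4 drops to a single bond. C8-N2 is drawn triple on the left and double on the right. N2 is drawn with a positive formal charge and N3 with a negative one, and the product carries neither.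

For what comes next, by bond order is meant the Wiberg bond order in the IAO basis, by charge the IAO charge, at B3LYP-D3(BJ)/def2-SVP. How long are the two forming bonds at the saddle point, and how far has each come? The saddle point shows lengths of 2.15 Å for C8-N7 and 2.48 Å for N3-C4 at the transition state. C8-N7 stands at 23% of its change in bond order, and N3-C4 stands at 16% of its change in bond order. The two forming bonds have made 20% of their change in bond order on average, and the saddle point is early.

What has become of the bonds that lose order? The computed structure has C8-N2 with a bond order of 1.92 at the transition state, N7-C4 with a bond order of 1.77 and N2-N3 with a bond order of 1.48.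

Do the two new bonds grow in step? As for the sequence, along the path C8-N7 changes before N3-C4, and the path runs in two stages through a single transition state, with no minimum between them. The optimised structure has a single imaginary frequency of 283i cm-1. C8-N7 makes up 87% of the stretching of the two forming bonds in the imaginary mode.

Which partner gives electrons? Partner B has given up 0.03 e of charge at the transition state, and partner A has taken up 0.03 e of charge at the transition state.

What does it cost to bend each partner into shape? The level is ωB97M-V/def2-TZVP//B3LYP-D3(BJ)/def2-SVP in the gas phase and the energies are given in electronic energy, unless something else is named; a barrier is counted from the separated molecules. The electronic distortion energy of partner B at B3LYP-D3(BJ)/def2-SVP in the gas phase, 3.0 kcal/mol, is smaller than that of partner A, 10.5 kcal/mol. Opposite these costs stands an electronic interaction energy of -13.4 kcal/mol between the two distorted partners at the transition state at B3LYP-D3(BJ)/def2-SVP in the gas phase.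

How high is the barrier? The barrier in electronic energy above the separated molecules in the gas phase, always with the saddle point and the minima on both sides as optimised at B3LYP-D3(BJ)/def2-SVP, comes to 4.2 kcal/mol at M06-2X/6-311+G(d,p), 3.5 kcal/mol at M06-2X/6-31G(d), 3.8 kcal/mol at ωB97X-D/6-311+G(d,p) and 3.8 kcal/mol at ωB97M-V/def2-TZVP.

Where does the step end? The path from the two molecules to the ring closes with a -63.6 kcal/mol reaction energy in electronic energy between the separate, relaxed molecules of the two sides at ωB97M-V/def2-TZVP//B3LYP-D3(BJ)/def2-SVP in the gas phase.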